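What happens to this fluorinated ring when it loses its two nitrogen atoms, and what can be said about its barrier?

Let us start with the drawing: `F[C:2]1=[CH:5][CH2:3][N:8]=[N:7][C@H:1]1c1ccccc1>>F/[C:2]([CH:5]=[CH2:3])=[CH:1]/c1ccccc1.[N:8]#[N:7]`. As drawn, from left to right, this step is a retro-Diels-Alder loss of dinitrogen from a 3,6-dihydropyridazine to a diene.

The reactant is a six-membered ring with two neighbouring nitrogen atoms, N7 and N8, joined by a double bond. N7 is bonded to C1, a stereocentre that bears a phenyl group and one hydrogen. N8 is bonded to C3, a methylene carbon. C1 has C2 as its other ring neighbour, and C2 bears a fluorine atom. C2 is joined by a double bond to C5, which carries one hydrogen and is bonded to C3.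

Two bonds break: C3-N8 and C1-N7. N7 and N8 leave as dinitrogen, where N7-N8 is a triple bond. C5-C2 drops to a single bond. C3-C5 rises to a double bond, giving a terminal methylene end. C2-C1 rises to a double bond as well, and C1 is no longer a stereocentre. As drawn, the fluorine atom and the phenyl group lie trans across C2-C1 in the open-chain diene.

No structure was relaxed in a solvent model: each such model acts on the gas-phase geometries as they are; each barrier stands above the reactant at its lowest located minimum; the level is B3LYP-D3(BJ)/def2-SVP throughout, and the kind of energy is electronic. From a conductor-like polarizable continuum model of acetonitrile to the SMD (solvation model based on density) continuum model of acetonitrile this step's barrier goes from 10.2 kcal/mol to 10.8 kcal/mol; that makes a shift of +0.6 kcal/mol. Across the 345 steps counted in this class, the median shift of the barrier is +0.7 kcal/mol; eight of ten lie between +0.5 kcal/mol and +0.9 kcal/mol; this step is one of the counted; it lies within that span. Should a further step of the class come up, the class's rule gives that step's barrier in the SMD model of acetonitrile as the one in the conductor-like model of acetonitrile plus 0.7 kcal/mol; the margin that goes with the estimate is 0.2 kcal/mol, the span's greatest distance from the median; the margin tells how well the one model's barrier can stand in for the other's, nothing on either model's accuracy. Worked through for this step, 10.2 kcal/mol plus 0.7 kcal/mol equals 10.9 kcal/mol; computed in the SMD model of acetonitrile, the barrier is 10.8 kcal/mol; the two lie 0.1 kcal/mol apart, inside the margin; without the 0.7 kcal/mol of the rule the gap is 0.6 kcal/mol.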